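On seeing `O=c1o[cH:4][cH:3][cH:6][c:8]1F.c1ccc([C:7]#[CH:9])nc1>>O=C1O[C@H:4]2[CH:3]=[CH:6][C@:8]1(F)[CH:9]=[C:7]2c1ccccn1`, the forecaster pictured the ring as a four-carbon unit meeting the triple bond as a two-carbon unit. As drawn, from left to right, this step is a Diels-Alder reaction of a 2-pyrone with an alkyne. Partner A is `O=c1o[cH:4][cH:3][cH:6][c:8]1F`, which bears C3, C4, C6 and C8, and partner B is `[CH:9]#[C:7]c1ccccn1`, which bears C7 and C9. Two bonds form, C8-C9 and C4-C7. C8 bears the fluorine and stands next to the carbonyl carbon, and C4 stands next to the ring oxygen. C7 bears the pyridyl ring, and C9 is the terminal alkyne carbon.

The forecaster reasoned that the ring oxygen, the lactone carbonyl and the fluorine on C8 would pull electron density out of the four-carbon unit. It judged that the pyridyl ring would activate the triple bond only mildly. The forecaster concluded that neither direction of electron demand would give a clean match and that the orbital gap would be moderate. The forecaster argued that the ring would give up its special stabilization and that the linear alkyne would have to bend. Both costs should push the barrier up. The forecaster reasoned that C7 would be the more encumbered alkyne carbon. It judged the pairing of C7 with C4 electronically less well matched. The C4-C7 distance should therefore be the longer one at the transition state. C8-C9 should develop further, since the terminal C9 would add little cost. Both forming bonds would still be long at the saddle point, with the ring only partly bent. The forecaster concluded that the transition state would sit at a central position on the path.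

The saddle point carries a single imaginary frequency of 476i cm-1. The optimised structure has C8-C9 at 2.24 Å at the transition state. The forecast of 2.18 Å for C8-C9 came out 0.06 Å too short, which counts as a hit. At the other end of the ring the structure shows C4-C7 at 2.20 Å. The forecast of 2.32 Å for C4-C7 came out 0.12 Å too long, which counts as a hit.

How far have the bonds come at this point? Here the bond orders are of Wiberg's kind, in the IAO basis and the charges are IAO charges, at B3LYP-D3(BJ)/def2-SVP. Around the ring the calculation has C6-C3 with a bond order of 1.44 at the transition state, C8-C6 with a bond order of 1.37 and C3-C4 with a bond order of 1.38. The alkyne unit shows C9-C7 with a bond order of 2.40. The two forming bonds have C8-C9 with a bond order of 0.30 and C4-C7 with a bond order of 0.33. On average the two forming bonds stand at 32% of their change in bond order, and the structure has a synchronicity of 0.95 at the transition state. Along the path the bonds change in one stage. The blind forecast that the transition state would be central does not hold: this is an early transition state.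

Turning to energies, unless something else is named, an energy here is an electronic energy with zero-point energy at PBE0-D3(BJ)/def2-TZVP on geometries from B3LYP-D3(BJ)/def2-SVP in the gas phase, and a barrier is counted from the separated molecules. The distortion of the two molecules comes up at once: the electronic distortion energy of partner A at B3LYP-D3(BJ)/def2-SVP in the gas phase, 18.0 kcal/mol, is larger than that of partner B, 13.7 kcal/mol. Against that cost stands an electronic interaction energy of -18.1 kcal/mol between the two distorted partners at the transition state at B3LYP-D3(BJ)/def2-SVP in the gas phase. Among the frontier orbitals, the gap from the HOMO of partner A to the LUMO of partner B at B3LYP-D3(BJ)/def2-SVP, 5.3 eV, is larger than the gap from the HOMO of partner B to the LUMO of partner A at B3LYP-D3(BJ)/def2-SVP, 4.9 eV. The step as a whole comes with a reaction energy of -42.8 kcal/mol in electronic energy with zero-point energy between the separate, relaxed molecules of the two sides at PBE0-D3(BJ)/def2-TZVP//B3LYP-D3(BJ)/def2-SVP in the gas phase. The climb in electronic energy comes out as a barrier of 13.5 kcal/mol in electronic energy above the separated molecules at B3LYP-D3(BJ)/def2-SVP in the gas phase. With zero-point energy included, the calculation arrives at a barrier of 14.9 kcal/mol in electronic energy with zero-point energy above the separated molecules at PBE0-D3(BJ)/def2-TZVP//B3LYP-D3(BJ)/def2-SVP in the gas phase. The blind forecast of 27.0 kcal/mol for the barrier in electronic energy with zero-point energy above the separated molecules at PBE0-D3(BJ)/def2-TZVP//B3LYP-D3(BJ)/def2-SVP in the gas phase came out 12.1 kcal/mol too high.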